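Start with the left side of the step as drawn, `C[SiH:6](C)[CH2:1]/[CH:5]=[CH:9]/c1ccc(Br)cc1>>C[SiH:6](C)[C@@H:9](c1ccc(Br)cc1)[CH:5]=[CH2:1]`. The silicon, Si6, carries two methyl groups and a hydrogen, and it sits on the methylene carbon C1. Next to C1 stands C5, joined by a double bond to C9, and C9 holds a bromophenyl ring. On the right side the silicon group sits on C9, which now bears four different groups: a hydrogen, the ring, the silicon and a vinyl group. C1 has become the methylene end of that vinyl group. Reading the two sides against each other, Si6-C9 forms and Si6-C1 breaks. C1-C5 rises to a double bond, and C5-C9 drops to a single bond.

The step drawn here, read from left to right, is a 1,3-silyl shift of an allylsilane.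

How high is the saddle point between these two structures? From which starting point is that height counted? How far does the number move when the geometries stay put and the method changes, and what happens when a solvent surrounds the molecule? Where does the step end up?

For these questions, what follows is electronic energy at ωB97M-V/def2-TZVP on geometries from B3LYP-D3(BJ)/def2-SVP in the gas phase wherever nothing else is named, with each barrier counted from the reactant at its lowest located minimum. The calculation finds a barrier of 47.5 kcal/mol in electronic energy above the reactant at its lowest located minimum at ωB97M-V/def2-TZVP//B3LYP-D3(BJ)/def2-SVP in the gas phase for this step. The path also has a minimum at its reactant end, a starting point of its own. The same saddle point then stands at a barrier of 47.4 kcal/mol in electronic energy above the minimum at the reactant end of the path at ωB97M-V/def2-TZVP//B3LYP-D3(BJ)/def2-SVP in the gas phase.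

Now hold the geometries fixed and change only the method. With the saddle point and the minima on both sides kept as optimised at B3LYP-D3(BJ)/def2-SVP, the barrier in electronic energy above the reactant at its lowest located minimum in the gas phase comes to 47.8 kcal/mol at B3LYP-D3(BJ)/def2-SVP, 45.8 kcal/mol at M06-2X/def2-TZVP, 50.4 kcal/mol at ωB97X-D/def2-SVP, 48.8 kcal/mol at ωB97X-D/def2-TZVP and 47.5 kcal/mol at ωB97M-V/def2-TZVP. Set against the method that built the geometries, in electronic energy in the gas phase, the change from B3LYP-D3(BJ)/def2-SVP to M06-2X/def2-TZVP//B3LYP-D3(BJ)/def2-SVP lowers the barrier, counted from the reactant at its lowest located minimum, by 1.9 kcal/mol. On the same footing, in electronic energy in the gas phase, the change from B3LYP-D3(BJ)/def2-SVP to ωB97X-D/def2-SVP//B3LYP-D3(BJ)/def2-SVP raises the barrier, counted from the reactant at its lowest located minimum, by 2.6 kcal/mol.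

Last comes the medium around the molecule, with two solvents and two continuum models for each. In the first solvent, going from the gas phase to a conductor-like polarizable continuum model of acetonitrile at B3LYP-D3(BJ)/def2-SVP, in electronic energy, lowers the barrier, counted from the reactant at its lowest located minimum, by 1.5 kcal/mol. With the second model of that solvent, going from the gas phase to the SMD (solvation model based on density) continuum model of acetonitrile at B3LYP-D3(BJ)/def2-SVP, in electronic energy, lowers the barrier, counted from the reactant at its lowest located minimum, by 1.3 kcal/mol. In the second solvent, going from the gas phase to a conductor-like polarizable continuum model of toluene at B3LYP-D3(BJ)/def2-SVP, in electronic energy, moves the barrier, counted from the reactant at its lowest located minimum, by 0.8 kcal/mol, which counts as about the same. With its second model, going from the gas phase to the SMD (solvation model based on density) continuum model of toluene at B3LYP-D3(BJ)/def2-SVP, in electronic energy, moves the barrier, counted from the reactant at its lowest located minimum, by 0.1 kcal/mol, which counts as about the same.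

That leaves the product end of the path. The path ends with a reaction energy in electronic energy between the minima at the two ends of the path at B3LYP-D3(BJ)/def2-SVP in the gas phase that comes to 5.6 kcal/mol. The step closes with a reaction energy in electronic energy between the minima at the two ends of the path at ωB97M-V/def2-TZVP//B3LYP-D3(BJ)/def2-SVP in the gas phase that comes to 4.0 kcal/mol.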